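What can be read from the drawing alone? The reactant `CC(=O)O/[CH:6]=[CH:2]/[CH2:1][O:3][CH:9]=[CH2:8]` carries an acetoxy group on C6, one end of the alkene C2-C6. The other alkene carbon, C2, is joined to the methylene C1, and C1 hangs on the ether oxygen O3. Beyond O3 sits a vinyl group made of C9 and the terminal methylene C8. The product `CC(=O)O[C@H:6]([CH2:8][CH:9]=[O:3])[CH:2]=[CH2:1]` keeps the acetoxy group on C6, now a saturated carbon that also bears a vinyl group and a chain ending in an aldehyde.

Which bonds have to change? C8-C6 forms. O3-C1 breaks. C9-O3 rises to a double bond, and so does C1-C2. C8-C9 drops to a single bond, and so does C2-C6. The six reacting atoms close a ring of six at the transition state, in the chair shape.

What would one say without any number? The forecaster reasoned that the oxygen substituent on C6 pushes electron density into the alkene, and it reasoned, mistakenly, that C6 is therefore the more nucleophilic end of the allyl part (such donation in fact makes the far alkene carbon, C2, the more nucleophilic one). From this it expected C8-C6 to change before O3-C1. The transition state should nevertheless be central, in the forecaster's view. The forecaster expected one passage with no intermediate and no hidden second phase. On the height, the forecaster argued that trading an ether for a carbonyl favours the forward direction, but it thought that the reactant's donor stabilisation would be lost. It therefore expected a barrier in the usual range for such a rearrangement.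

Before any of this can be tested, the conventions must be fixed: the level is B3LYP-D3(BJ)/def2-SVP in the gas phase and the energies are given in electronic energy, unless something else is named; a barrier is counted from the minimum at the reactant end of the path. Also, by bond order is meant the Wiberg bond order in the IAO basis, by charge the IAO charge.

Where do the two sigma bonds stand on the way up? In the calculation, at 27% of the stretch of the path in which the bonds change the electronic energy at B3LYP-D3(BJ)/def2-SVP in the gas phase is 22.9 kcal/mol above the minimum at the reactant end of the path, with C8-C6 at 2.48 Å (bond order 0.16), O3-C1 at 1.79 Å (0.61).

Where is the top of the path? The computed path says that the transition state comes at 42% of the stretch of the path in which the bonds change. How high is it? The climb comes out as a barrier in electronic energy above the minimum at the reactant end of the path at B3LYP-D3(BJ)/def2-SVP in the gas phase that comes to 25.6 kcal/mol. A second functional on the same geometry yields a barrier in electronic energy above the minimum at the reactant end of the path at ωB97M-V/def2-TZVP//B3LYP-D3(BJ)/def2-SVP in the gas phase that comes to 31.1 kcal/mol. As to the height, the blind forecast of 27.0 kcal/mol for the barrier in electronic energy above the minimum at the reactant end of the path at B3LYP-D3(BJ)/def2-SVP in the gas phase lies 1.4 kcal/mol over the calculated value and counts as a hit.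

How is the position of that point to be judged? The blind forecast that the transition state would be central holds: judged by how far the bond changes have come, the transition state is central.

Which of the two bonds has moved on at the top? There, at the transition state, C8-C6 is less advanced than O3-C1. The same question can be put to the whole path. For the bond that breaks, O3-C1 reaches half of its change at 37% of the stretch of the path in which the bonds change. For the bond that forms, C8-C6 reaches half of its change at 57% of that stretch. On the sequence: the blind forecast that C8-C6 would change before O3-C1 along the path does not hold: along the path O3-C1 changes before C8-C6.

Does the path pause anywhere between these two changes? The forecast that the path would run in one stage holds: along the path the bonds change in one stage.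

What remains to look at is the product end, where the new carbon-carbon link and the old ether link can be inspected once again: at 99% of the stretch of the path in which the bonds change the electronic energy at B3LYP-D3(BJ)/def2-SVP in the gas phase is 3.6 kcal/mol below the minimum at the reactant end of the path, with C8-C6 at 1.64 Å (bond order 0.91), O3-C1 at 2.45 Å (0.03).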